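I take the bonds from the drawing: `CCOC(=O)[C@@H:9]1[CH2:7][C:6](c2ccccc2)=[N:3]1>>CCOC(=O)/[CH:9]=[N:3]\[C:6](c1ccccc1)=[CH2:7]`. C7-C9 breaks. C6-N3 drops to a single bond. N3-C9 rises to a double bond. C7-C6 rises to a double bond. The reactant is a four-membered ring, with the ester group on C9 and the phenyl group on C6. The product is an open chain. The step drawn here, read from left to right, is a four-electron ring opening of a 1-azetine. In the transition state, the ester carbonyl group is s-cis to the forming N3-C9 double bond.

That settles the bonds. Now the open questions. How high is this saddle point? Which kind of energy am I quoting when I name one barrier? From which zero am I counting?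

I need an energy now, so I fix the convention. What follows is electronic energy at ωB97M-V/def2-TZVP on geometries from B3LYP-D3(BJ)/def2-SVP in the gas phase wherever nothing else is named, with each barrier counted from the reactant at its lowest located minimum. My reference number is a barrier in electronic energy above the reactant at its lowest located minimum at ωB97M-V/def2-TZVP//B3LYP-D3(BJ)/def2-SVP in the gas phase that comes to 36.4 kcal/mol.

I go through the kinds one at a time. Zero-point energy is the next kind, and for it I write down a barrier in electronic energy with zero-point energy above the reactant at its lowest located minimum at ωB97M-V/def2-TZVP//B3LYP-D3(BJ)/def2-SVP in the gas phase that comes to 34.6 kcal/mol. Enthalpy comes next, with a barrier in enthalpy above the reactant at its lowest located minimum at ωB97M-V/def2-TZVP//B3LYP-D3(BJ)/def2-SVP in the gas phase that comes to 34.5 kcal/mol. Free energy is the next kind, and there I hold a barrier in free energy (harmonic, 1 atm) above the reactant at its lowest located minimum at ωB97M-V/def2-TZVP//B3LYP-D3(BJ)/def2-SVP in the gas phase that comes to 35.2 kcal/mol. I check the size of that step: going from electronic energy to free energy (harmonic, 1 atm) at B3LYP-D3(BJ)/def2-SVP in the gas phase lowers the barrier, counted from the reactant at its lowest located minimum, by 1.2 kcal/mol.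

Now the soft vibrations. The treatment after Grimme gives each vibration an entropy between that of a harmonic oscillator and that of a free rotor, closer to the rotor the softer the vibration, while zero-point energy and enthalpy stay harmonic. With that treatment I write a barrier in free energy (low modes after Grimme, 1 atm) above the reactant at its lowest located minimum at ωB97M-V/def2-TZVP//B3LYP-D3(BJ)/def2-SVP in the gas phase that comes to 34.9 kcal/mol. I switch the standard state and note a barrier in free energy (harmonic, 1 M) above the reactant at its lowest located minimum at ωB97M-V/def2-TZVP//B3LYP-D3(BJ)/def2-SVP in the gas phase that comes to 35.2 kcal/mol. The same switch with the Grimme treatment brings a barrier in free energy (low modes after Grimme, 1 M) above the reactant at its lowest located minimum at ωB97M-V/def2-TZVP//B3LYP-D3(BJ)/def2-SVP in the gas phase that comes to 34.9 kcal/mol.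

Now the zero. One molecule goes in, so the reactant stands alone. The minimum at the reactant end of the path is a starting point of its own. From it I count a barrier in electronic energy above the minimum at the reactant end of the path at ωB97M-V/def2-TZVP//B3LYP-D3(BJ)/def2-SVP in the gas phase that comes to 36.4 kcal/mol.

Where does the step lead? I note a 2.1 kcal/mol reaction energy in electronic energy between the minima at the two ends of the path at B3LYP-D3(BJ)/def2-SVP in the gas phase. I end on a 6.6 kcal/mol reaction energy in electronic energy between the minima at the two ends of the path at ωB97M-V/def2-TZVP//B3LYP-D3(BJ)/def2-SVP in the gas phase.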